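On seeing `C=[C-:1][N@@H+:5](N)[CH:6]=C` the forecaster thought of a shift of a group between two neighbouring atoms. As drawn, C1 carries a formal negative charge and N5, directly bonded to it, a formal positive one. The vinyl group whose carbon C6 is attached to N5 ends up on C1 in `C=[C:1]([CH:6]=C)[NH:5]N`, a neutral molecule. C1-C6 forms and N5-C6 breaks, and the three atoms C1, N5 and C6 are the only ones whose bonding is redrawn. The forecaster pictured a bridged arrangement of these three atoms, in which the migrating carbon would be bound to both of its partners.

The forecaster reasoned that the negative charge on the vinyl carbon has no place to spread to, and it reasoned that such a species should lie high in energy relative to the neutral diene. The step was therefore expected to release a great deal of energy. From this the forecaster inferred that the transition state would come early and would look like the starting structure. The new carbon-carbon bond should then still be long at that point, and the nitrogen-carbon bond was expected to be stretched only a little beyond a single bond. For the barrier the forecaster argued that the small ring and the orbital topology of such a shift would cost something, but that the driving force would keep the cost down. A moderate height was expected.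

The geometry of the saddle point comes first. In the optimised structure the reacting atoms form a ring of three atoms, and the motion across it has a single imaginary frequency of 472i cm-1. The new bond is found as C1-C6 at 1.77 Å at the transition state, to be set against C1-C6 at 1.48 Å at the product end of the path. The blind forecast of 2.15 Å for C1-C6 at the transition state was 0.38 Å too long. The bond to nitrogen starts as N5-C6 at 1.46 Å at the reactant end of the path and appears as N5-C6 at 1.52 Å at the transition state. On this second distance, the forecast of 1.70 Å for N5-C6 was 0.18 Å too long. Within the imaginary mode, C1-C6 makes up 92% of the stretching of the two forming and breaking bonds in the imaginary mode.

How far the bonding itself has changed is a separate question, and it needs a convention: charges are IAO charges and bond orders are Wiberg bond orders in the IAO basis, at B3LYP-D3(BJ)/def2-SVP. The saddle point shows a bond order of 0.55 for C1-C6 at the transition state and a bond order of 0.79 for N5-C6. Counted as progress, C1-C6 has covered 51% of the way to its product bond order, whereas N5-C6 has covered 19% of the way to its product bond order. The two forming and breaking bonds have made 35% of their change in bond order on average. As to where the saddle point lies on the path, the blind forecast that the transition state would be early holds: the saddle point is early. The carbon that is drawn with the negative charge can be followed as well: the analysis has C1 with a charge of -0.34 e at the reactant end of the path and C1 with a charge of -0.15 e at the transition state.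

The energies remain. For these, the level is ωB97M-V/def2-TZVP//B3LYP-D3(BJ)/def2-SVP in the gas phase and the energies are given in electronic energy, unless something else is named; a barrier is counted from the minimum at the reactant end of the path. Between the ylide and the diene the calculation finds a reaction energy of -70.0 kcal/mol in electronic energy between the minima at the two ends of the path at ωB97M-V/def2-TZVP//B3LYP-D3(BJ)/def2-SVP in the gas phase. The climb to the three-membered saddle point comes out as a barrier of 19.2 kcal/mol in electronic energy above the minimum at the reactant end of the path at ωB97M-V/def2-TZVP//B3LYP-D3(BJ)/def2-SVP in the gas phase. The blind forecast of 16.0 kcal/mol for the barrier in electronic energy above the minimum at the reactant end of the path at ωB97M-V/def2-TZVP//B3LYP-D3(BJ)/def2-SVP in the gas phase was 3.2 kcal/mol too low.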